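`C[O:6][CH:5]1ON[C:4](=O)[O:7]1`

A methoxy group on C5 and a carbonyl group on C4 stand at the reacting atoms of `C[O:6][CH:5]1ON[C:4](=O)[O:7]1>>C[O:6][C:4](=O)NO[CH:5]=[O:7]`. A carbon-oxygen bond forms, two carbon-oxygen bonds break and a carbon-oxygen single bond becomes a double bond: this pattern the step shares with the other members of its class, steps that start from one molecule, all from two public data sets, all recomputed at one level. The class takes in which changing bonds share an atom and leaves out all else in a structure; in size the members go up to 10 non-hydrogen atoms. The reactant is a five-membered ring of C5, O7, C4, a nitrogen and a further oxygen, and that nitrogen and that oxygen are bonded to each other. C4 is the ring's carbonyl carbon: it bears the carbonyl oxygen outside the ring, the ring nitrogen, which carries a hydrogen, and O7. C5 bears a hydrogen and three oxygens: O6 of the methoxy group, O7, and the ring oxygen bonded to nitrogen. In the step, C4-O6 forms, a new bond from the methoxy oxygen to the carbonyl carbon. C4-O7 breaks and the ring opens. C5-O6 breaks, and C5-O7 rises to a double bond. At the saddle point the reacting atoms C4, O6, C5 and O7 form a ring of four atoms. The product is an open chain: C4 now bears the methoxy group, its carbonyl oxygen and the nitrogen, and C5 is a formyl carbon, with a hydrogen, the double bond to O7 and the oxygen that links it to the nitrogen. Both barriers count from the minimum at the reactant end of the path, at B3LYP-D3(BJ)/def2-SVP in the gas phase, with geometries and harmonic frequencies of that level; in this class one molecule passes through the saddle point. At absolute zero the vibrations still hold energy, the zero-point energy; its change up to the saddle point corrects the electronic barrier. This step has an electronic barrier of 55.7 kcal/mol; with zero-point energy it stands at 53.4 kcal/mol: a correction of -2.3 kcal/mol. The class is counted over 110 steps: their median correction is -2.7 kcal/mol, and four in five of them fall between -3.4 kcal/mol and -1.6 kcal/mol; the step told here lies inside that range. The rule to carry over: electronic barrier less 2.7 kcal/mol gives the barrier with zero-point energy, within 1.1 kcal/mol for at least four in five counted steps. 55.7 kcal/mol less 2.7 kcal/mol leaves 53.0 kcal/mol; computed: 53.4 kcal/mol; the gap, 0.4 kcal/mol, lies inside the margin.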